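What has to happen to the bonds in `N#CC[C:9]1=[CH:5][CH2:2][C:6]1=O>>N#CC[C:9]([CH:5]=[CH2:2])=[C:6]=O`, and how high is the barrier to it?

Start with the bonds that change. C6-C2 breaks, and it is the one link between two atoms that is lost outright. C6-C9 rises to a double bond, C5-C2 rises to a double bond, and C9-C5 drops to a single bond. No bond forms between atoms that were apart, so this step is a ring opening and nothing else.

Now read the reactant atom by atom. `N#CC[C:9]1=[CH:5][CH2:2][C:6]1=O` has a four-membered ring made of C9, C5, C2 and C6. C6 is the carbonyl carbon, with its oxygen outside the ring. C2 is the ring's methylene, joined to C5 and C6. C5 carries one hydrogen and shares the ring's double bond with C9. C9 carries the cyanomethyl chain and closes the ring by its single bond to C6. The cyano group stands outside the ring, and none of its atoms is among those whose bonds change.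

Next, do the bookkeeping. Cut C6-C2 and both ends are one bond short. C2 makes that up with C5, C6 makes it up with C9, and C5 and C9 pay for both by giving up the double bond they shared. The valences balance, and no hydrogen has to move.

What comes out is `[CH2:2]=[CH:5][C:9](=[C:6]=O)CC#N`, an open chain. C6 has two neighbours, the oxygen and C9, with a double bond to each, and that is a ketene unit. C5 and C2 make up a vinyl group on C9, with C2 as its methylene end. C9 keeps the same three carbon neighbours it had in the ring, the cyanomethyl chain among them, and C5 keeps its neighbours too. Of the ring atoms, C2 and C6 alone part with a neighbour, and they part with each other.

How high is the cost of this reorganisation?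

Energies are electronic, at B3LYP-D3(BJ)/def2-SVP; the barrier is counted from the minimum at the reactant end of the path; each number in a solvent rests on single points at the gas-phase geometries and is set against the gas phase; 0.5 kcal/mol or less counts as about the same. The calculation gives a barrier of 27.7 kcal/mol in the gas phase. In acetonitrile the conductor-like model raises the barrier by 1.2 kcal/mol and SMD raises it by 2.1 kcal/mol. In toluene the conductor-like model raises the barrier by 0.7 kcal/mol and SMD raises it by 1.8 kcal/mol. Acetonitrile and toluene leave the barrier about where the other does, 0.5 kcal/mol apart, both in the conductor-like model. By charge is meant the IAO charge. The labelled atoms are C9, C5, C2 and C6, the ring atoms of the reactant as drawn, and at them C6-C2 breaks, C6-C9 rises to a double bond, C5-C2 rises to a double bond and C9-C5 drops to a single bond. The labelled atoms bear about as much charge, whatever its sign, at the transition state as at the reactant end of the path. In every 100 steps computed alike whose labelled atoms bear about as much charge, signs aside, at the transition state, acetonitrile in the conductor-like model lowers the barrier in 51, raises it in 16 and leaves it about the same in 33: this step belongs to the 16 with the higher barrier; in SMD acetonitrile raises this step's barrier.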